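`[H]/N=C/[NH:1][C:3](NC)=[O:5]`

Two bonds carry this step: O5-H1 forms and N1-H1 breaks. In the reactant `[H]/N=C/[NH:1][C:3](NC)=[O:5]` the hydrogen H1 stands on N1, and N1 is bonded to the carbonyl carbon C3, which bears O5. In the product `CN[C+:3]([OH:5])[N-:1][CH+][NH-]` the same hydrogen stands on O5, and the charge-separated drawing shows C3-O5 and the terminal imine C-N bond as single bonds where the reactant had double bonds. The hydrogen thus passes between two atoms that are both attached to C3. At the saddle point the reacting atoms N1, H1, O5 and C3 form a ring of four atoms. The methylamino group on C3 and the imine end of the chain keep their connections as drawn throughout.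

The saddle point and the minima on both sides of it were optimised at B3LYP-D3(BJ)/def2-SVP; every other level treated below is a single point on those structures. What this case can show is limited to one matter. How high is the barrier for the transfer of H1, and by how much does the number differ among these levels for this saddle point? What does the step cost between its two minima?

A convention comes before any energy: barriers are counted from the minimum at the reactant end of the path; unless something else is named they are given in electronic energy, in the gas phase, at B3LYP-D3(BJ)/def2-SVP. For the transfer of H1, the barrier in electronic energy above the minimum at the reactant end of the path in the gas phase, always with the saddle point and the minima on both sides as optimised at B3LYP-D3(BJ)/def2-SVP, comes to 44.4 kcal/mol at B3LYP-D3(BJ)/def2-SVP, 44.1 kcal/mol at B3LYP/def2-SVP, 45.3 kcal/mol at M06-2X/def2-TZVP and 45.1 kcal/mol at ωB97M-V/def2-TZVP.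

The reaction energies are taken in the same order of levels. The geometry's own level yields a reaction energy of 20.2 kcal/mol in electronic energy between the minima at the two ends of the path at B3LYP-D3(BJ)/def2-SVP in the gas phase. Then comes a reaction energy of 20.1 kcal/mol in electronic energy between the minima at the two ends of the path at B3LYP/def2-SVP//B3LYP-D3(BJ)/def2-SVP in the gas phase. The calculation finds a reaction energy of 18.0 kcal/mol in electronic energy between the minima at the two ends of the path at M06-2X/def2-TZVP//B3LYP-D3(BJ)/def2-SVP in the gas phase. The remaining value is a reaction energy of 18.7 kcal/mol in electronic energy between the minima at the two ends of the path at ωB97M-V/def2-TZVP//B3LYP-D3(BJ)/def2-SVP in the gas phase.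

The shifts of the barrier against the geometry's own level remain. Going from B3LYP-D3(BJ)/def2-SVP to B3LYP/def2-SVP//B3LYP-D3(BJ)/def2-SVP, in electronic energy in the gas phase, moves the barrier, counted from the minimum at the reactant end of the path, by 0.3 kcal/mol, which counts as about the same. Going from B3LYP-D3(BJ)/def2-SVP to M06-2X/def2-TZVP//B3LYP-D3(BJ)/def2-SVP, in electronic energy in the gas phase, moves the barrier, counted from the minimum at the reactant end of the path, by 0.9 kcal/mol, which counts as about the same. Going from B3LYP-D3(BJ)/def2-SVP to ωB97M-V/def2-TZVP//B3LYP-D3(BJ)/def2-SVP, in electronic energy in the gas phase, moves the barrier, counted from the minimum at the reactant end of the path, by 0.6 kcal/mol, which counts as about the same.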